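We begin at the reactant end of the path, with the two molecules as drawn and every bond where the drawing puts it. On the board we write the whole step: `CC(=O)/[CH:3]=[N+:8](/C)[O-:7].C/[N:4]=[CH:5]/CC(F)(F)F>>CC(=O)[C@H:3]1[N:8](C)[O:7][C@@H:5](CC(F)(F)F)[N:4]1C`. The step drawn here, read from left to right, is a 1,3-dipolar cycloaddition of a nitrone to an imine.

Let us read the left side slowly. In the nitrone, C3 carries the acetyl group and a hydrogen, and it is doubly bonded to N8. N8 carries a methyl group and the formal positive charge, and O7, bonded to N8, carries the formal negative charge. In the imine, N4 carries a methyl group and is doubly bonded to C5. C5 carries a hydrogen and a methylene group that ends in the trifluoromethyl group.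

Now the right side. Two bonds form, C3-N4 and O7-C5, so the carbon of the nitrone goes to the nitrogen of the imine, and the oxygen of the nitrone goes to the carbon of the imine. C3-N8 drops to a single bond, and N4-C5 drops to a single bond. The product as drawn holds a ring of five atoms, in the sequence C3, N8, O7, C5, N4, and the formal charges of the nitrone are gone from it. C3 and C5 each end up with four different neighbours. The path we follow here is endo, and at its transition state the carbonyl of the acetyl group is s-cis to the reacting C3-N8 double bond.

We fix our terms on the corner of the board. The setting, unless another is named: electronic energy, B3LYP-D3(BJ)/def2-SVP, the gas phase, with a barrier measured from the complex of the two partners. Also, bond orders are Wiberg bond orders in the IAO basis.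

Our eyes go to two pairs of atoms, C3 with N4 and O7 with C5. 1% of the way along the stretch of the path in which the bonds change, the electronic energy at B3LYP-D3(BJ)/def2-SVP in the gas phase lies 6.3 kcal/mol above the complex of the two partners; C3-N4 measures 2.64 Å (bond order 0.05), O7-C5 measures 2.46 Å (0.07).

Where does the transition state lie? The transition state is reached at 56% of the stretch of the path in which the bonds change.

How high is the barrier? The calculation gives a barrier of 17.2 kcal/mol at B3LYP-D3(BJ)/def2-SVP in the gas phase, in electronic energy, above the complex of the two partners. Right beside it stands a barrier of 17.3 kcal/mol at ωB97M-V/def2-TZVP//B3LYP-D3(BJ)/def2-SVP in the gas phase, in electronic energy, above the complex of the two partners.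

How far have the two forming bonds come at the transition state? The two forming bonds have made 43% of their change in bond order at the transition state, on average: by that measure (under 40% early, over 60% late) it is central; where it lies on the way, in per cent of the stretch, is another measure.

We return to the same two pairs, C3 with N4 and O7 with C5. 56% of the way along the stretch of the path in which the bonds change, the electronic energy at B3LYP-D3(BJ)/def2-SVP in the gas phase lies 17.2 kcal/mol above the complex of the two partners; C3-N4 measures 1.98 Å (bond order 0.43), O7-C5 measures 2.01 Å (0.40).

At 56% of that stretch the path is not yet at its end: the energy there lies 27.7 kcal/mol above the minimum at the product end of the path. The calculation finds a reaction energy of -10.5 kcal/mol at B3LYP-D3(BJ)/def2-SVP in the gas phase, in electronic energy, between the minima at the two ends of the path.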